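Read from the reaction `C/N=[C:4](N)/[C:3](=[C:9](\C)N)[NH2:6]>>C/N=[C:4](\N)[C:9](C)(N)[C-:3]=[NH2+:6]`, the bond to be made is C4-C9 and the bond to be broken is C4-C3. C4 carries an amino group and a doubly bonded nitrogen with a methyl group, and it moves as one unit from C3 to the neighbouring carbon. C9 bears a methyl group and an amino group, and in the product it is bonded to four other atoms. Meanwhile C3-C9 drops to a single bond and C3-N6 rises to a double bond. The product as drawn has a formal negative charge on C3 and a formal positive charge on N6. At the saddle point, C3, C4 and C9 form a three-membered ring, and C3-N6 lies outside it.

The saddle point and the minima on both sides were optimised at B3LYP-D3(BJ)/def2-SVP, and every other level is a single point on those geometries. How high is the barrier of this migration, and what does each level give for it? Energies are given in electronic energy at B3LYP-D3(BJ)/def2-SVP in the gas phase, unless something else is named, and a barrier is counted from the minimum at the reactant end of the path. For the passage of C4 from C3 to C9, the calculation finds a barrier in electronic energy above the minimum at the reactant end of the path at B3LYP-D3(BJ)/def2-SVP in the gas phase that comes to 61.0 kcal/mol. The same saddle point also carries a barrier in electronic energy above the minimum at the reactant end of the path at B3LYP/def2-SVP//B3LYP-D3(BJ)/def2-SVP in the gas phase that comes to 61.1 kcal/mol. Beside it stands a barrier in electronic energy above the minimum at the reactant end of the path at M06-2X/def2-TZVP//B3LYP-D3(BJ)/def2-SVP in the gas phase that comes to 60.0 kcal/mol.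

What separates the two ends of the path? The product and the reactant are set apart by a 30.4 kcal/mol reaction energy in electronic energy between the minima at the two ends of the path at B3LYP-D3(BJ)/def2-SVP in the gas phase. The same pair of minima also shows a 31.1 kcal/mol reaction energy in electronic energy between the minima at the two ends of the path at B3LYP/def2-SVP//B3LYP-D3(BJ)/def2-SVP in the gas phase. Next comes a 29.8 kcal/mol reaction energy in electronic energy between the minima at the two ends of the path at M06-2X/def2-TZVP//B3LYP-D3(BJ)/def2-SVP in the gas phase.

How far does each barrier stand from the one at the level of the geometry? The dispersion term comes up for inspection next: at B3LYP-D3(BJ)/def2-SVP, in electronic energy, the D3(BJ) dispersion term moves the barrier, counted from the minimum at the reactant end of the path, by 0.1 kcal/mol, which counts as about the same. The remaining single point closes the comparison: in electronic energy in the gas phase, the change from B3LYP-D3(BJ)/def2-SVP to M06-2X/def2-TZVP//B3LYP-D3(BJ)/def2-SVP moves the barrier, counted from the minimum at the reactant end of the path, by 1.0 kcal/mol, which counts as about the same.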